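`C[C:8](C(F)(F)F)=[CH2:7].N#Cc1cccc([C:2](=[O:10])[O:6][OH:3])c1`

C7-O3 and C8-O3 have to be made, O3-O6 and O3-H3 have to break, and H3 has to end up on O10 in a new H3-O10 bond, all in this reaction: `C[C:8](C(F)(F)F)=[CH2:7].N#Cc1cccc([C:2](=[O:10])[O:6][OH:3])c1>>C[C@:8]1(C(F)(F)F)[CH2:7][O:3]1.N#Cc1cccc([C:2]([OH:10])=[O:6])c1`. As drawn, from left to right, this step is an epoxidation of an alkene by a peracid (the Prilezhaev reaction). Reading the drawing, O3 leaves the peracid and bridges C7 and C8, closing a three-membered ring, and C8 carries the methyl and trifluoromethyl groups. C7-C8 drops to a single bond. On the acid side, O6-C2 rises to a double bond and C2-O10 drops to a single bond.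

How high is the barrier of this step? And what becomes of that figure when the kind of energy or the method behind it changes?

Start with the plainest figure. The setting, unless another is named: electronic energy, ωB97M-V/def2-TZVP//B3LYP-D3(BJ)/def2-SVP, the gas phase; a barrier is measured from the separated molecules. The calculation finds a 24.3 kcal/mol barrier at ωB97M-V/def2-TZVP//B3LYP-D3(BJ)/def2-SVP in the gas phase, in electronic energy, above the separated molecules. With zero-point energy included, the same saddle point stands at a 23.9 kcal/mol barrier at ωB97M-V/def2-TZVP//B3LYP-D3(BJ)/def2-SVP in the gas phase, in electronic energy with zero-point energy, above the separated molecules. Enthalpy gives a 24.0 kcal/mol barrier at ωB97M-V/def2-TZVP//B3LYP-D3(BJ)/def2-SVP in the gas phase, in enthalpy, above the separated molecules. Free energy is the next kind to try, and it comes out as a 35.5 kcal/mol barrier at ωB97M-V/def2-TZVP//B3LYP-D3(BJ)/def2-SVP in the gas phase, in free energy (harmonic, 1 atm), above the separated molecules.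

The treatment of low modes after Grimme gives each vibration an entropy between that of a harmonic oscillator and that of a free rotor, closer to the rotor the softer the vibration, while zero-point energy and enthalpy stay harmonic. Free energy treated this way stands at a 37.3 kcal/mol barrier at ωB97M-V/def2-TZVP//B3LYP-D3(BJ)/def2-SVP in the gas phase, in free energy (low modes after Grimme, 1 atm), above the separated molecules. Changing the standard state of the harmonic free energy gives a 33.6 kcal/mol barrier at ωB97M-V/def2-TZVP//B3LYP-D3(BJ)/def2-SVP in the gas phase, in free energy (harmonic, 1 M), above the separated molecules. The same change with the Grimme treatment gives a 35.4 kcal/mol barrier at ωB97M-V/def2-TZVP//B3LYP-D3(BJ)/def2-SVP in the gas phase, in free energy (low modes after Grimme, 1 M), above the separated molecules.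

Now keep the geometries and change the method used for the energy. On the geometries optimised at B3LYP-D3(BJ)/def2-SVP, the saddle point's and those of the minima on both sides, the barrier in electronic energy above the separated molecules in the gas phase comes to 13.3 kcal/mol at B3LYP-D3(BJ)/def2-SVP, 27.0 kcal/mol at M06-2X/6-311+G(d,p), 28.9 kcal/mol at M06-2X/def2-TZVP, 18.6 kcal/mol at PBE0-D3(BJ)/def2-TZVP and 24.3 kcal/mol at ωB97M-V/def2-TZVP. Each method can also be read against the one that made the geometries. With B3LYP-D3(BJ)/def2-SVP as the reference, M06-2X/6-311+G(d,p)//B3LYP-D3(BJ)/def2-SVP gives a barrier, counted from the separated molecules, that is 13.7 kcal/mol higher, in electronic energy in the gas phase. Next, with B3LYP-D3(BJ)/def2-SVP as the reference, M06-2X/def2-TZVP//B3LYP-D3(BJ)/def2-SVP gives a barrier, counted from the separated molecules, that is 15.6 kcal/mol higher, in electronic energy in the gas phase. And with B3LYP-D3(BJ)/def2-SVP as the reference, PBE0-D3(BJ)/def2-TZVP//B3LYP-D3(BJ)/def2-SVP gives a barrier, counted from the separated molecules, that is 5.3 kcal/mol higher, in electronic energy in the gas phase.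

The path ends at `C[C@]1(C(F)(F)F)CO1` and `N#Cc1cccc(C(=O)O)c1`. The step shows a reaction energy of -54.6 kcal/mol at ωB97M-V/def2-TZVP//B3LYP-D3(BJ)/def2-SVP in the gas phase, in electronic energy, between the minima at the two ends of the path. It also shows a reaction energy of -54.1 kcal/mol at B3LYP-D3(BJ)/def2-SVP in the gas phase, in electronic energy, between the minima at the two ends of the path.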